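`N[O:2][CH3:6].C/[CH:7]=[C:4](/C)N`

The bonds to look at here are C6-C7, O2-C4, C6-O2 and C4-C7, all of them in this reaction: `N[O:2][CH3:6].C/[CH:7]=[C:4](/C)N>>C[CH:7]([C:4](C)(N)[O:2]N)[CH3:6]`. The steps classed with this one are steps that start from two molecules, taken from a public data set and computed anew; they share one pattern of bonds with it: a carbon-carbon bond forms, a carbon-oxygen bond forms, a carbon-oxygen bond breaks and a carbon-carbon double bond becomes a single bond. The class takes in which changing bonds share an atom and leaves out all else in a structure; in size the members go up to 10 non-hydrogen atoms. One molecule is methoxyamine, `[CH3:6][O:2]N`: its oxygen O2 carries an amino group on one side and the methyl carbon C6 on the other. The second molecule is an enamine, `C/[CH:7]=[C:4](/C)N`, a chain of four carbons with its double bond between C4 and C7. C4 carries a methyl group and an amino group; C7 carries one hydrogen and a methyl group. C6-O2 lies in the methoxyamine and C4-C7 in the enamine, and each new bond joins an atom of one molecule to an atom of the other. Two bonds form: C6-C7 and O2-C4. One bond breaks: C6-O2. C4-C7 drops to a single bond. At the saddle point the reacting atoms C6, O2, C4 and C7 form a ring of four atoms. In the product, `C[CH:7]([CH3:6])[C:4](C)(N)[O:2]N`, C4 now bears an aminooxy group through O2, along with its methyl and amino groups, and C7 now bears two methyl groups, C6 among them, and one hydrogen. Both barriers are electronic energies in the gas phase, counted from the separated molecules, on geometries from B3LYP-D3(BJ)/def2-SVP. +9.1 kcal/mol: by so much this step's barrier moves from B3LYP-D3(BJ)/def2-SVP, 65.2 kcal/mol, to ωB97M-V/def2-TZVP, 74.3 kcal/mol. The class's own record, 179 steps computed alike: a median move of +5.3 kcal/mol, eight of ten from +2.7 kcal/mol to +9.2 kcal/mol: this step lies inside that span. The barrier at B3LYP-D3(BJ)/def2-SVP with the class's median added came within 3.9 kcal/mol of the barrier at ωB97M-V/def2-TZVP in eight of ten or more of these steps: allow for as much on a next step of the class. If nothing is added, this step's barrier at B3LYP-D3(BJ)/def2-SVP is 9.1 kcal/mol off the one at ωB97M-V/def2-TZVP; adding the median gives 70.5 kcal/mol and leaves 3.8 kcal/mol: within the allowance. The 179 steps counted include this step.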